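The 2-pyridyl member: `CO[C:4]1=[C:7](c2ccccn2)[CH2:3][N:6]=[N:5][CH2:2]1>>CO[C:4]([C:7](c1ccccn1)=[CH2:3])=[CH2:2].[N:6]#[N:5]`

The trimethylsiloxy member: `CO[C:4]1=[C:7](O[Si](C)(C)C)[CH2:3][N:6]=[N:5][CH2:2]1>>CO[C:4]([C:7](O[Si](C)(C)C)=[CH2:3])=[CH2:2].[N:6]#[N:5]`

Taken from left to right as drawn, the one reaction is a retro-Diels-Alder loss of dinitrogen from a 3,6-dihydropyridazine to a diene and so is the other.

One change separates the two: the group on C7, a 2-pyridyl group in the 2-pyridyl member and a trimethylsiloxy group in the trimethylsiloxy member. The 2-pyridyl group is bonded to C7 through the ring carbon next to the pyridine nitrogen; the trimethylsiloxy group is bonded through its oxygen, which also carries the silicon.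

Left-hand side of each member: one molecule, a six-membered ring of C2, C4, C7, C3, N6 and N5, with a double bond between C4 and C7 and another between N5 and N6. Right-hand side: two molecules, an open-chain diene with the carbon chain C2, C4, C7, C3, and dinitrogen made of N5 and N6.

Same bond changes in both members. C3-N6 breaks and C2-N5 breaks. C3-C7 rises to a double bond, and so does C4-C2. N5-N6 rises to a triple bond. C7-C4 drops to a single bond.

Where the changed group stands: on the left, on ring atom C7, itself an atom whose bonds change and next to C3, one end of the broken C3-N6 bond. On the right, on C7 again, now an inner carbon of the diene, between C3 and C4.

The same structures, those optimised in the gas phase, are used in both media; lower means more negative or less positive, and a lower member is named only where the two differ by more than 1.0 kcal/mol; the four reaction energies are electronic energies, computed at B3LYP-D3(BJ)/def2-SVP; both reaction energies are defined alike: the difference between the separate, relaxed molecules of the two sides, with the left-hand side subtracted.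

In the gas phase the reaction energy of the 2-pyridyl member is -30.1 kcal/mol and that of the trimethylsiloxy member -36.0 kcal/mol; the two differ by 5.9 kcal/mol, with the trimethylsiloxy member the lower.

Taken in a conductor-like polarizable continuum model of toluene, the reaction energy is -28.2 kcal/mol in the 2-pyridyl member's case and -34.5 kcal/mol in the trimethylsiloxy member's; the two differ by 6.3 kcal/mol, with the trimethylsiloxy member the lower.

Run the trimethylsiloxy member's reaction forwards and the 2-pyridyl member's backwards, on paper: the energy of that exchange is the trimethylsiloxy member's reaction energy less the 2-pyridyl member's.

Between the gas phase and the conductor-like model of toluene the shifts in reaction energy are +1.9 kcal/mol for the 2-pyridyl member, +1.5 kcal/mol for the trimethylsiloxy member: the difference goes from -5.9 kcal/mol to -6.3 kcal/mol, a change of 0.4 kcal/mol.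

From 253 reactions of this class 315 pairs were formed and counted: by size, reaction energies shift by 1.7 kcal/mol in the median and differences change by 0.2 kcal/mol; eight in ten differences change by no more than 0.4 kcal/mol; 240 pairs can be ranked in the gas phase, and in the conductor-like model of toluene the ranking is unchanged in 233, reversed in none and lost, as too close, in 7; this pair is part of that count.

For a pair of the class that was not counted, take the difference in the conductor-like model of toluene to be its value in the gas phase: within 0.4 kcal/mol of that value eight times out of ten; the ranking is kept in 233 of 240 ranked pairs; for a single reaction energy the median shift is 1.7 kcal/mol, two times the difference's 0.2 kcal/mol or more; the counts compare one setting with the other and give no verdict on the continuum model.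

In this pair the difference changes by 0.4 kcal/mol, within the rule's 0.4 kcal/mol; and the trimethylsiloxy member keeps the lower reaction energy from the gas phase to the conductor-like model of toluene.

How often such an estimate holds was counted on some computed cases of the class; for further cases it may hold less often.

With the geometries unchanged, a better level, ωB97M-V/def2-TZVP, gives gas-phase reaction energies of -38.1 kcal/mol for the 2-pyridyl member and -42.5 kcal/mol for the trimethylsiloxy member.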